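Student: What happens in `CO[C:4]([C:9](C)=[CH2:3])=[CH2:2].FC(F)C[CH:1]=[O:7]>>CO[C:4]1=[C:9](C)[CH2:3][C@H:1](CC(F)F)[O:7][CH2:2]1`, and how close can a forecast from the bare structures come?

Tutor: The forecaster reasoned that the methoxy group on C4 would make its molecule a strong electron donor. It reasoned that the aldehyde carbon C1 would be the electrophilic end of the other molecule. The forecaster thought the difluoroethyl chain would sharpen that electrophilicity.

Let us read the drawing with that in mind. As drawn, from left to right, this step is a hetero-Diels-Alder reaction of a diene with a heterodienophile. Partner A is `[CH2:3]=[C:9](C)[C:4](=[CH2:2])OC`, which bears C2, C3, C4 and C9, and partner B is `[O:7]=[CH:1]CC(F)F`, which bears C1 and O7. In partner A, C4 carries the methoxy group and C9 a methyl group, while C2 and C3 are the two methylene ends. In partner B, C1 is the aldehyde carbon and O7 its oxygen. The bonds C3-C1 and C2-O7 form, and a ring of six atoms closes. C9-C4 rises to a double bond, and C3-C9, C4-C2 and C1-O7 drop to single bonds. C3 lies remote from the methoxy-bearing carbon, and C2 sits next to it.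

The forecaster reasoned that the methoxy group would push density onto C2, the atom that meets O7. The forecaster judged this match less ideal than the opposite orientation. It expected the barrier to lie above that of a fully matched pair. It expected the polarity of the partners to give a lopsided transition state, and it expected this orientation to soften that lopsidedness. The forecaster concluded that C3-C1 should still be the more formed bond and that C2-O7 should be noticeably longer. It guessed a figure for the barrier and one for each forming length, and it expected a central transition state.

Now for the energy. The setting, unless another is named: electronic energy, ωB97M-V/def2-TZVP//B3LYP-D3(BJ)/def2-SVP, the gas phase, with a barrier measured from the separated molecules. The climb divides into two distortions and an interaction: the 25.3 kcal/mol of electronic energy to distort partner A, the 18.8 kcal/mol of electronic energy to distort partner B and the electronic interaction energy of -25.2 kcal/mol between them add up to the barrier of 18.9 kcal/mol in electronic energy above the separated molecules at B3LYP-D3(BJ)/def2-SVP in the gas phase. The electronic distortion energy of partner B at B3LYP-D3(BJ)/def2-SVP in the gas phase, 18.8 kcal/mol, is smaller than that of partner A, 25.3 kcal/mol. The reacting pair faces a barrier of 26.8 kcal/mol in electronic energy above the separated molecules at ωB97M-V/def2-TZVP//B3LYP-D3(BJ)/def2-SVP in the gas phase. The blind forecast of 24.0 kcal/mol for the barrier in electronic energy above the separated molecules at ωB97M-V/def2-TZVP//B3LYP-D3(BJ)/def2-SVP in the gas phase turned out 2.8 kcal/mol too low. The whole step carries a -26.2 kcal/mol reaction energy in electronic energy between the separate, relaxed molecules of the two sides at ωB97M-V/def2-TZVP//B3LYP-D3(BJ)/def2-SVP in the gas phase.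

Let us look at the saddle point itself, which has a single imaginary frequency of 564i cm-1. Along the path from the reactants, the path has a single stage. The optimised structure has C3-C1 measuring 1.93 Å at the transition state. The forecast of 2.05 Å for C3-C1 turned out 0.12 Å too long, which counts as a hit. For scale, the path ends with C3-C1 measuring 1.53 Å at the product end of the path.

At the oxygen end, the geometry shows C2-O7 measuring 2.15 Å at the transition state. The forecast of 2.30 Å for C2-O7 turned out 0.15 Å too long, which counts as a hit. The matching end point is C2-O7 measuring 1.41 Å at the product end of the path.

How far have the bonds come? Bond orders are Wiberg bond orders in the IAO basis and charges are IAO charges, at B3LYP-D3(BJ)/def2-SVP. On that scale the saddle point has C3-C1 with a bond order of 0.54 at the transition state and C2-O7 with a bond order of 0.30. Along the carbon frame of partner A it carries C3-C9 with a bond order of 1.36, C9-C4 with a bond order of 1.30 and C4-C2 with a bond order of 1.46. C3-C1 stands at 54% of its change in bond order, and C2-O7 stands at 31% of its change in bond order. At the transition state, C3-C1 is further along than C2-O7. The two forming bonds have made 42% of their change in bond order on average at the transition state, and the structure has a synchronicity of 0.73 at the transition state.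

That leaves the place of the saddle point on the path. The blind forecast that the transition state would be central holds: the saddle point is central.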